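Start with what is drawn. The furan `CO[c:1]1[cH:9][cH:5][cH:4]o1` carries a methoxy group on C1, its ring oxygen sits between C1 and C4, and C4 bears a hydrogen. C5 and C9 complete the ring, running from C4 round to C1. The aldehyde `COCC[CH:3]=[O:7]` has C3 double-bonded to O7, with a hydrogen and a methylene on C3. For the methoxymethyl member, the step is drawn as `CO[c:1]1o[cH:4][cH:5][cH:9]1.COCC[CH:3]=[O:7]>>COCC[C@H:3]1[C@@H:4]2O[C@@:1](OC)([CH:9]=[CH:5]2)[O:7]1`. Two bonds form, C4-C3 and C1-O7. C3-O7 drops to a single bond, C5-C9 rises to a double bond, and C4-C5 and C9-C1 drop to single bonds.

The 2-furyl member swaps in the aldehyde `[O:7]=[CH:3]Cc1ccco1` and keeps the same furan. The one change is the group on the methylene beside C3: a methoxymethyl group in one aldehyde, a 2-furyl ring in the other. That group stands on no reacting atom, two bonds out from C3.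

What should a group out there do to the step? The forecaster reasoned that neither group was conjugated with the carbonyl. Either group should pull weakly on C3, and the forecaster thought these pulls would nearly cancel. The forecaster pictured the group tucked under the furan diene in the endo arrangement. A flat ring held there by one methylene should gain contact through dispersion, while a flexible chain would offer less surface. The forecaster expected the 2-furyl member to have the lower barrier, and it guessed a figure for the gap.

The level is ωB97M-V/def2-TZVP//B3LYP-D3(BJ)/def2-SVP in the gas phase, the energies are given in electronic energy and a barrier is counted from the separated molecules, unless something else is named. On the two barriers: the blind forecast that the 2-furyl member would have the lower barrier holds: the barrier in electronic energy above the separated molecules at ωB97M-V/def2-TZVP//B3LYP-D3(BJ)/def2-SVP in the gas phase for the 2-furyl member, 12.0 kcal/mol, is lower than that for the methoxymethyl member, 17.0 kcal/mol. The blind forecast of 1.5 kcal/mol for the gap by which the 2-furyl member would lie below the other, both barriers taken in electronic energy above the separated molecules at ωB97M-V/def2-TZVP//B3LYP-D3(BJ)/def2-SVP in the gas phase, came out 3.5 kcal/mol too small. Between the two members, the barrier in electronic energy above the separated molecules at ωB97M-V/def2-TZVP//B3LYP-D3(BJ)/def2-SVP in the gas phase of the methoxymethyl member lies 5.0 kcal/mol above that of the 2-furyl member.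

Now the transition states. By bond order is meant the Wiberg bond order in the IAO basis, at B3LYP-D3(BJ)/def2-SVP. C3 is the reacting atom that carries the methylene, and C4-C3 is the bond to ask about, then C1-O7. The two members are about the same in the C4-C3 distance, the C1-O7 distance, the mean share of their change in bond order that the two forming bonds have made and the synchronicity, all at the transition state. Within each member, the two new bonds compare like this: at the transition state of the 2-furyl member, C1-O7 is less advanced than C4-C3, and at the transition state of the methoxymethyl member, C4-C3 is further along than C1-O7. On the position along the path, the transition state is central in both members.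

The step ends at the products `COCC[C@@H]1O[C@]2(OC)C=C[C@H]1O2` and `CO[C@]12C=C[C@H](O1)[C@@H](Cc1ccco1)O2`. For these, the reaction energy in electronic energy between the separate, relaxed molecules of the two sides at ωB97M-V/def2-TZVP//B3LYP-D3(BJ)/def2-SVP in the gas phase for the methoxymethyl member, -5.5 kcal/mol, is higher than that for the 2-furyl member, -8.5 kcal/mol. As a second reading of the barriers, the barrier in electronic energy above the separated molecules at B3LYP-D3(BJ)/def2-SVP in the gas phase for the 2-furyl member, 9.9 kcal/mol, is lower than that for the methoxymethyl member, 14.8 kcal/mol.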